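Take the step as drawn, and start with the groups on and next to the reacting atoms: `C[C@@:5]1(c2ccncc2)[CH:6]=[CH:3][C:2]1=O>>C/[C:5](c1ccncc1)=[CH:6]/[CH:3]=[C:2]=O`. The step drawn here, read from left to right, is an electrocyclic ring opening of a cyclobutenone to a vinylketene. What stands on the left? A four-membered carbon ring, holding one ketone carbonyl and one carbon-carbon double bond. What sits at C5? You find a methyl group and a pyridine ring, joined through the carbon para to its nitrogen, and C5 is also bonded to C2 and C6. C2 bears the carbonyl oxygen, and C3 and C6 each carry one hydrogen. Which bond is gone on the right? C2-C5 breaks, and no new pair of atoms is joined. The ring is open, and you are looking at a chain. C5-C6 rises to a double bond, and C3-C6 drops to a single bond. C2-C3 rises to a double bond. C2 now has two double bonds, one to C3 and one to oxygen: there is the ketene end of the product. At the other end of the chain, you see the methyl group drawn trans to C3 across the double bond C5-C6. Both levels are run on one set of geometries, from B3LYP-D3(BJ)/def2-SVP; the comparison is of electronic energies in the gas phase; by reaction energy is meant the difference between the minima at the two ends of the path. The reaction energy of this step is -6.4 kcal/mol at M06-2X/def2-TZVP, -3.7 kcal/mol at ωB97M-V/def2-TZVP; that is a shift of +2.7 kcal/mol. Among the 127 steps counted for this class, shifts run from +2.1 kcal/mol to +3.4 kcal/mol in eight cases of ten, with a median of +2.6 kcal/mol; this step is among those counted and lies inside that span. With a further step of this class in hand, the reaction energy at ωB97M-V/def2-TZVP is estimated as the one at M06-2X/def2-TZVP plus 2.6 kcal/mol, with a margin of 0.8 kcal/mol, that span's farthest reach from its median; the margin tells how well the one level can stand in for the other in this class, not how accurate either is. This step by the rule: -6.4 kcal/mol plus 2.6 kcal/mol comes to -3.8 kcal/mol; the value computed at ωB97M-V/def2-TZVP is -3.7 kcal/mol; 0.1 kcal/mol apart, inside the margin.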